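For the step `[O-][N+](=O)c1c(ccc(c1)/C=C/C(=O)/[CH:4]=[CH:6]/c1ccccc1Oc1ncnc2c1cc(cc2)Cl)Cl.[cH:3]1[cH:5]o[cH:2][cH:7]1>>[CH:7]1=[CH:3][C@@H:5]2[C@@H:6](c3ccccc3Oc3c4cc(ccc4ncn3)Cl)[C@H:4](C(/C=C/c3cc([N+]([O-])=O)c(Cl)cc3)=O)[C@H:2]1O2`, how large is the barrier, and how long are C6-C5 and C4-C2 at the saddle point?

The forecaster reasoned that the furan would be a poor diene because reaction would sacrifice the stabilisation of its ring. It expected the ketone to activate the alkene only moderately. The forecaster reasoned that the second alkene arm with its nitroaryl group would compete for the pull of the ketone. The forecaster judged that the aryl group on C6 would lose its stabilising conjugation with the alkene on reaction. The forecaster concluded that these factors would raise the barrier.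

For the geometry, the forecaster reasoned that C6 would be the electrophilic end of the alkene as the carbon beta to the carbonyl. The furan alpha carbon C5 should attack it first. The growing negative charge should then sit on C4 next to the carbonyl, where an enolate-like unit would stabilise it. C6-C5 should on this account be shorter than C4-C2. The forecaster thought that the aryl group on C6 would temper this unevenness without reversing it. The forecaster saw the structures, the changing bonds, the method and what was asked, and no number.

The reaction is a Diels-Alder reaction. The two bonds that form are C6-C5 and C4-C2. Now the height of the barrier.

The zero is the complex of both partners, in gas-phase electronic energy. Both geometries and energies stem from OrbMol v2, which is a neural network potential. The potential aims to copy ωB97M-V with def2-TZVPD. A small network taught on like steps at the potential's target DFT level corrected geometries and energies alike.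

The calculation finds a 23.3 kcal/mol barrier. The blind guess of 29.0 kcal/mol for the barrier lies 5.7 kcal/mol over the calculated value. Across the step the balance is a reaction energy of -4.1 kcal/mol between the path's two minima. A single conformer and arrangement of the partners was followed, and a lower one may exist.

Next comes the transition state itself. Bond orders (Wiberg) and charges are those of GFN2-xTB. The substrate has taken up electron density at the saddle point, and the furan has given up electron density at the transition state.

In the reactants C4 and C6 share a double bond, and in the product C4-C6 becomes single. The saddle point has a C4-C6 bond order of 1.35. On the furan side, C5-C3 and C7-C2 drop to single bonds in the product, and C3-C7 becomes double. For these three bonds the saddle point carries a C5-C3 bond order of 1.27 at the saddle point, a C7-C2 bond order of 1.31 and a C3-C7 bond order of 1.57. The two new bonds appear there with a C6-C5 bond order of 0.44 and a C4-C2 bond order of 0.31.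

Now the lengths of these two bonds. The product carries a C6-C5 separation of 1.57 Å in the path's last minimum and C4-C2 at 1.57 Å at the product end of the path. The computed saddle point has C6-C5 measuring 2.00 Å. The forecast of 2.03 Å for C6-C5 is 0.03 Å longer than the calculated value. The second new bond stands in that structure with a C4-C2 distance of 2.20 Å at the saddle. The forecast of 2.40 Å for C4-C2 is 0.20 Å longer than the calculated value. The carbonyl group on the alkene lies under the diene (endo), and the other approach is not told here.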